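Two bonds have to be made in `C[C:3]#[N+:9][O-:2].CN(Cc1ccccc1)[C:7]#[N:5]>>CN(Cc1ccccc1)[c:7]1[o:2][n:9][c:3](C)[n:5]1`, and the labels name them: C3-N5 and O2-C7. C3 carries a methyl group and is joined by a triple bond to N9, which bears a formal positive charge and holds O2 with its formal negative charge. C7 carries the nitrogen with the methyl and benzyl groups, and it is joined by a triple bond to N5. The product holds C3, N9, O2, C7 and N5 in a ring of five atoms.

The step drawn here, read from left to right, is a 1,3-dipolar cycloaddition of a nitrile oxide to a cyano group.

The step passes through a transition state in which the reacting atoms form a ring of five atoms. How high does it stand above the two starting molecules? And which number carries the name barrier, when one saddle point can be quoted in several kinds of energy?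

What follows is electronic energy at ωB97M-V/def2-TZVP on geometries from B3LYP-D3(BJ)/def2-SVP in the gas phase, with each barrier counted from the separated molecules, wherever nothing else is named. The climb to the transition state comes out as an 11.0 kcal/mol barrier in electronic energy above the separated molecules at ωB97M-V/def2-TZVP//B3LYP-D3(BJ)/def2-SVP in the gas phase.

What happens to this number when the vibrations enter, beginning with their zero-point energy? Going from electronic energy to electronic energy with zero-point energy at B3LYP-D3(BJ)/def2-SVP in the gas phase moves the barrier, counted from the separated molecules, by 0.9 kcal/mol: the two values count as about the same. The step then stands with an 11.9 kcal/mol barrier in electronic energy with zero-point energy above the separated molecules at ωB97M-V/def2-TZVP//B3LYP-D3(BJ)/def2-SVP in the gas phase.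

And what does the passage to enthalpy do? Going from electronic energy to enthalpy at B3LYP-D3(BJ)/def2-SVP in the gas phase moves the barrier, counted from the separated molecules, by 0.3 kcal/mol: the two values count as about the same. The saddle point carries an 11.3 kcal/mol barrier in enthalpy above the separated molecules at ωB97M-V/def2-TZVP//B3LYP-D3(BJ)/def2-SVP in the gas phase.

What does free energy do, in its plain harmonic form? Going from electronic energy to free energy (harmonic, 1 atm) at B3LYP-D3(BJ)/def2-SVP in the gas phase raises the barrier, counted from the separated molecules, by 12.7 kcal/mol. This kind of energy gives the step a 23.7 kcal/mol barrier in free energy (harmonic, 1 atm) above the separated molecules at ωB97M-V/def2-TZVP//B3LYP-D3(BJ)/def2-SVP in the gas phase.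

How do the soft vibrations enter that number, and what happens when they are handled another way? The treatment after Grimme gives each vibration an entropy between that of a harmonic oscillator and that of a free rotor, the softer the vibration the closer to the rotor, while zero-point energy and enthalpy stay harmonic. Going from electronic energy to free energy (low modes after Grimme, 1 atm) at B3LYP-D3(BJ)/def2-SVP in the gas phase raises the barrier, counted from the separated molecules, by 13.2 kcal/mol. The step then carries a 24.2 kcal/mol barrier in free energy (low modes after Grimme, 1 atm) above the separated molecules at ωB97M-V/def2-TZVP//B3LYP-D3(BJ)/def2-SVP in the gas phase.

One choice remains in both free energies: what does the standard state do to each? Going from electronic energy to free energy (harmonic, 1 M) at B3LYP-D3(BJ)/def2-SVP in the gas phase raises the barrier, counted from the separated molecules, by 10.8 kcal/mol. The saddle point then has a 21.8 kcal/mol barrier in free energy (harmonic, 1 M) above the separated molecules at ωB97M-V/def2-TZVP//B3LYP-D3(BJ)/def2-SVP in the gas phase. Going from electronic energy to free energy (low modes after Grimme, 1 M) at B3LYP-D3(BJ)/def2-SVP in the gas phase raises the barrier, counted from the separated molecules, by 11.3 kcal/mol. Here the step has a 22.3 kcal/mol barrier in free energy (low modes after Grimme, 1 M) above the separated molecules at ωB97M-V/def2-TZVP//B3LYP-D3(BJ)/def2-SVP in the gas phase.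

Where does the path end, with the ring closed?

The calculation finds a reaction energy that comes to -60.9 kcal/mol in electronic energy between the minima at the two ends of the path at ωB97M-V/def2-TZVP//B3LYP-D3(BJ)/def2-SVP in the gas phase.

The step also shows a reaction energy that comes to -54.1 kcal/mol in electronic energy between the minima at the two ends of the path at B3LYP-D3(BJ)/def2-SVP in the gas phase.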